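The ring in which the bonds change holds six reacting atoms at the saddle point of the step `Cl[C:5]1=[CH:1]C[CH:4]=[CH:8]1.C/[N:7]=[CH:3]/c1cccc(Cl)c1>>C[N:7]1[C@H:1]2C[C@H:4]([CH:8]=[C:5]2Cl)[C@H:3]1c1cccc(Cl)c1`. Four of them, C1, C5, C8 and C4, come from `ClC1=CCC=C1`, and two, N7 and C3, come from `C/N=C/c1cccc(Cl)c1`.

The step drawn here, read from left to right, is a hetero-Diels-Alder reaction of a diene with a heterodienophile.

The transition state is exo.

Which bonds must change? In the ring of five carbons, C5 carries the chlorine and is double-bonded to C1, C4 is double-bonded to C8, and C8-C5 is the single bond between those two double bonds. A methylene carbon links C1 and C4. In the partner, N7 carries a methyl group, C3 carries the chlorophenyl ring, and the two atoms are double-bonded. Two bonds form: C4-C3 is one new bond, and C1-N7 is the other. C8-C5 rises to a double bond. C5-C1, C4-C8 and C3-N7 each drop to a single bond. The chlorine stays on C5, and the methylene carbon now bridges C1 and C4.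

How high is the saddle point of this step? The saddle point and the minima on both sides were optimised at B3LYP-D3(BJ)/def2-SVP.

What follows is electronic energy at B3LYP-D3(BJ)/def2-SVP in the gas phase, with each barrier counted from the separated molecules, wherever nothing else is named.

The calculation arrives at a barrier of 17.1 kcal/mol in electronic energy above the separated molecules at B3LYP-D3(BJ)/def2-SVP in the gas phase. The step as a whole comes with a -16.4 kcal/mol reaction energy in electronic energy between the separate, relaxed molecules of the two sides at B3LYP-D3(BJ)/def2-SVP in the gas phase.

What happens to these numbers when only the basis set is changed? As a single point on those optimised structures, the saddle point has a barrier of 22.1 kcal/mol in electronic energy above the separated molecules at B3LYP-D3(BJ)/def2-TZVP//B3LYP-D3(BJ)/def2-SVP in the gas phase. The step as a whole then comes with a -8.7 kcal/mol reaction energy in electronic energy between the separate, relaxed molecules of the two sides at B3LYP-D3(BJ)/def2-TZVP//B3LYP-D3(BJ)/def2-SVP in the gas phase. With B3LYP-D3(BJ)/def2-SVP as the reference, B3LYP-D3(BJ)/def2-TZVP//B3LYP-D3(BJ)/def2-SVP gives a barrier, counted from the separated molecules, that is 5.0 kcal/mol higher, in electronic energy in the gas phase.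

And what of a change of functional on the first basis set? Again as a single point on those optimised structures, the saddle point has a barrier of 14.2 kcal/mol in electronic energy above the separated molecules at PBE0-D3(BJ)/def2-SVP//B3LYP-D3(BJ)/def2-SVP in the gas phase. For the step as a whole, the entry is a -26.1 kcal/mol reaction energy in electronic energy between the separate, relaxed molecules of the two sides at PBE0-D3(BJ)/def2-SVP//B3LYP-D3(BJ)/def2-SVP in the gas phase. With B3LYP-D3(BJ)/def2-SVP as the reference, PBE0-D3(BJ)/def2-SVP//B3LYP-D3(BJ)/def2-SVP gives a barrier, counted from the separated molecules, that is 2.9 kcal/mol lower, in electronic energy in the gas phase. Outside that comparison, for steps of this kind the more reliable ωB97M-V/def2-TZVP puts the reaction energy about 8 kcal/mol lower than B3LYP-D3(BJ)/def2-TZVP does, which would make it about -17 kcal/mol for this step. ωB97M-V/def2-TZVP also gives this step a barrier of 22.7 kcal/mol.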